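Let us start with what sits on the reacting atoms in `O=C1CC[N+:9](=[CH2:4])[N-:3]1.COC[CH:8]=[CH2:5]>>COC[C@H:8]1[CH2:4][N:9]2CCC(=O)[N:3]2[CH2:5]1`. In the dipole, N3 carries the formal negative charge and stands next to the ring carbonyl carbon, while N9 carries the formal positive charge and holds the methylene C4 by a double bond. On the alkene, C8 bears the methoxymethyl group and C5 is an unsubstituted methylene end. As drawn, from left to right, this step is a 1,3-dipolar cycloaddition of an azomethine imine to an alkene. The bonds C4-C8 and N3-C5 form, and C4-N9 and C8-C5 each drop to a single bond. The product carries a new five-membered ring fused to the old one.

How high is the climb, and where does it end? From the structures one would expect the carbonyl group beside N3 to delocalize the charge and make the dipole less reactive. That should raise the barrier. The forecaster reasoned that the alkene would bring little electronic acceleration. It reasoned that the reaction should then rely on the polarizability of the dipole. For the end of the path, the forecaster reasoned that trading two pi bonds for two sigma bonds should release energy. It argued that the lost delocalization of the dipole and the new fused bicyclic skeleton would pay back part of that gain.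

We need a convention before any energy goes on the board: the level is ωB97M-V/def2-TZVP//B3LYP-D3(BJ)/def2-SVP in the gas phase, the energies are given in electronic energy and a barrier is counted from the separated molecules, unless something else is named. The exo saddle point presents an 8.5 kcal/mol barrier above the separated molecules, in electronic energy at ωB97M-V/def2-TZVP//B3LYP-D3(BJ)/def2-SVP in the gas phase. The blind forecast of 17.5 kcal/mol for the barrier in electronic energy above the separated molecules at ωB97M-V/def2-TZVP//B3LYP-D3(BJ)/def2-SVP in the gas phase turned out 9.0 kcal/mol too high.

Now we walk through the kinds of energy. The next one brings us to a 10.2 kcal/mol barrier above the separated molecules, in electronic energy with zero-point energy at ωB97M-V/def2-TZVP//B3LYP-D3(BJ)/def2-SVP in the gas phase. The enthalpy of activation is the heat content of the saddle point minus that of the separated molecules, vibrations included. Here we write down a 9.5 kcal/mol barrier above the separated molecules, in enthalpy at ωB97M-V/def2-TZVP//B3LYP-D3(BJ)/def2-SVP in the gas phase. At B3LYP-D3(BJ)/def2-SVP in the gas phase, enthalpy in place of electronic energy moves the barrier, counted from the separated molecules, by 1.0 kcal/mol: the two values count as about the same.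

Free energy comes next, and the climb stands at a 23.6 kcal/mol barrier above the separated molecules, in free energy (harmonic, 1 atm) at ωB97M-V/def2-TZVP//B3LYP-D3(BJ)/def2-SVP in the gas phase. At B3LYP-D3(BJ)/def2-SVP in the gas phase, free energy (harmonic, 1 atm) in place of electronic energy raises the barrier, counted from the separated molecules, by 15.1 kcal/mol. Our treatment of the low modes is the next thing to vary, and that gives a 23.8 kcal/mol barrier above the separated molecules, in free energy (low modes after Grimme, 1 atm) at ωB97M-V/def2-TZVP//B3LYP-D3(BJ)/def2-SVP in the gas phase. Turning to the standard state, we reach a 21.7 kcal/mol barrier above the separated molecules, in free energy (harmonic, 1 M) at ωB97M-V/def2-TZVP//B3LYP-D3(BJ)/def2-SVP in the gas phase. With both of these choices in place, we have a 21.9 kcal/mol barrier above the separated molecules, in free energy (low modes after Grimme, 1 M) at ωB97M-V/def2-TZVP//B3LYP-D3(BJ)/def2-SVP in the gas phase.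

That leaves the place where the step leads. We find a reaction energy of -46.6 kcal/mol between the separate, relaxed molecules of the two sides, in electronic energy at ωB97M-V/def2-TZVP//B3LYP-D3(BJ)/def2-SVP in the gas phase. On this quantity, the blind forecast of -33.0 kcal/mol for the reaction energy in electronic energy between the separate, relaxed molecules of the two sides at ωB97M-V/def2-TZVP//B3LYP-D3(BJ)/def2-SVP in the gas phase turned out 13.6 kcal/mol too high. We also note a reaction energy of -35.8 kcal/mol between the minima at the two ends of the path, in electronic energy at ωB97M-V/def2-TZVP//B3LYP-D3(BJ)/def2-SVP in the gas phase. Beside it we write a reaction energy of -30.9 kcal/mol between the minima at the two ends of the path, in electronic energy at B3LYP-D3(BJ)/def2-SVP in the gas phase.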